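Every atom keeps its partners on both sides of this step, and every bond stays in place. Here is the molecule: `c1c(c2nc[c:2](c(O)c2cc1)[C:4]([NH:1][c:5]1[n:3]cco1)=[O:7])C(F)(F)F` A quinoline carries a hydroxyl, a trifluoromethyl group and, at C2, the amide carbonyl. The moving bond is C4-N1, between the carbonyl carbon and the nitrogen that carries the oxazole ring through C5. What kind of motion is this? The motion is a turn about the bond from carbon to nitrogen in an N-aryl amide. C5 and H1 trade places: C5 is on the side of O7 in the starting form, H1 in the final form. Behind both energies and geometries stands a neural network potential named OrbMol v2.

The forecaster, given the drawing, the kind of step and a note on the starting form, and no number, began with the neighbouring hydroxyl: it donated a strong hydrogen bond to O7, which polarised the carbonyl, strengthened donation from N1 and ought to raise the barrier a little. It also judged that this contact kept the quinoline plate locked in the plane of the amide throughout the turn. Against that, it reasoned, the electron-poor oxazole pulled on the nitrogen lone pair and weakened the amide resonance, and during the twist that lone pair could still spread into the oxazole and stabilise the saddle, which pointed to a moderate gas-phase barrier. For the end it pictured the oxazole pushed against the quinoline edge near C2, with steric strain, some twisting and the loss of a favourable dipole arrangement, and it placed that form above the start, with partial compensation from a weak contact between N3 and the neighbouring ring hydrogen and from relief of the repulsion between O7 and the oxazole heteroatoms. At the saddle it saw the axis losing its partial double-bond character and stretching.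

The measure is gas-phase electronic energy, from the starting form, save where noted. The path crosses a saddle point 10.4 kcal/mol above the start in electronic energy. The barrier comes from one starting conformer. How did the forecast fare on that height? On the barrier in electronic energy the forecaster named 17.0 kcal/mol, which is 6.6 kcal/mol too high. Just one of the two paths over the top was followed. The step carries a barrier of 10.6 kcal/mol in free energy (298 K, one atmosphere, low modes treated after Grimme). You also pay 9.2 kcal/mol in electronic energy for the reverse step. And the end of the step? The second minimum sits 1.2 kcal/mol above the first in electronic energy. On the end minus the start in electronic energy the forecaster offered 6.0 kcal/mol, which is 4.8 kcal/mol too high. In free energy at 298 K the end lies at 1.5 kcal/mol against the start. OrbMol v2 was built to copy ωB97M-V in def2-TZVPD.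

Now follow the atoms. The torsion O7-C4-N1-H1 goes from about 165° in the starting form to 66° at the top of the barrier and to about 10° in the final form. In the starting form the torsion angle O7-C4-N1-C5 is about 5°, at the top of the barrier -61°, in the final form about -160°. At the top of the barrier C5 and H1 straddle the carbonyl plane and lean toward O7. What does the nitrogen do? In the starting form the sum of the three bond angles at N1 is 357°, at the top of the barrier about 340°, in the final form 359°. A turn about N1-C5 comes with the motion. At the top of the barrier the twist about N1-C5 (zero when flat) comes to about 40°; it is about 35° in the starting form and about 35° in the final form. At the top of the barrier C4-C2 comes to 1.45 Å; it is 1.47 Å in the starting form and 1.47 Å in the final form. In the starting form C4-O7 is 1.23 Å, at the top of the barrier 1.22 Å, in the final form 1.23 Å. And the axis itself? C4-N1 is 1.37 Å in the starting form, 1.45 Å at the top of the barrier and 1.37 Å in the final form. For the axis at the saddle point the guess came to 1.43 Å, 0.02 Å too short.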